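Look at what sits on the reacting atoms in this reaction: `COC(=O)[C:9]1([C:2](=O)[N:7]=[N+:4]=[N-:8])CC1>>COC(=O)[C:9]1([N:7]=[C:2]=O)CC1.[N:4]#[N:8]`. Which groups do you find there? C9 is a carbon of a three-membered ring, and it carries the ester group as well as C2. C2 is a carbonyl carbon, and its other neighbour is N7, the inner end of a chain of three nitrogens: N7, then N4 with the formal plus charge, then N8 with the formal minus charge. What has to change on the way to the right-hand side? C9-C2 breaks, N7-N4 breaks, and C9-N7 is the new bond. C2-N7 rises to a double bond, and N4-N8 ends as the triple bond of the nitrogen molecule.

As drawn, from left to right, this step is a Curtius rearrangement.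

Where does the geometry come from? The saddle point and the minima on both sides were optimised at B3LYP-D3(BJ)/def2-SVP, and every other level you meet today is a single point on those geometries. That leaves three questions for you. How far does the barrier differ from one level to the next? Which way does each shift go? And what reaction energy does each level give? You need the convention before the first number: barriers are counted from the reactant at its lowest located minimum; unless something else is named they are given in electronic energy, in the gas phase, at B3LYP-D3(BJ)/def2-SVP.

Take the two levels that share a basis set to begin with. For the first of them, the calculation reports that in electronic energy in the gas phase, the change from B3LYP-D3(BJ)/def2-SVP to B3LYP/6-31G(d)//B3LYP-D3(BJ)/def2-SVP lowers the barrier, counted from the reactant at its lowest located minimum, by 5.2 kcal/mol. For the second, in electronic energy in the gas phase, the change from B3LYP-D3(BJ)/def2-SVP to M06-2X/6-31G(d)//B3LYP-D3(BJ)/def2-SVP lowers the barrier, counted from the reactant at its lowest located minimum, by 3.5 kcal/mol. Now the level that shares its basis set with the geometry's own level. Here the calculation tells you that in electronic energy in the gas phase, the change from B3LYP-D3(BJ)/def2-SVP to PBE0-D3(BJ)/def2-SVP//B3LYP-D3(BJ)/def2-SVP raises the barrier, counted from the reactant at its lowest located minimum, by 5.1 kcal/mol. The last two levels share one functional and differ in basis set. With the first of this pair, in electronic energy in the gas phase, the change from B3LYP-D3(BJ)/def2-SVP to ωB97X-D/6-311+G(d,p)//B3LYP-D3(BJ)/def2-SVP lowers the barrier, counted from the reactant at its lowest located minimum, by 4.4 kcal/mol. With the second, in electronic energy in the gas phase, the change from B3LYP-D3(BJ)/def2-SVP to ωB97X-D/def2-TZVP//B3LYP-D3(BJ)/def2-SVP lowers the barrier, counted from the reactant at its lowest located minimum, by 3.3 kcal/mol.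

And the barriers themselves, in the same order? As computed, the barrier in electronic energy above the reactant at its lowest located minimum in the gas phase, always with the saddle point and the minima on both sides as optimised at B3LYP-D3(BJ)/def2-SVP, comes to 37.6 kcal/mol at B3LYP-D3(BJ)/def2-SVP, 32.4 kcal/mol at B3LYP/6-31G(d), 34.1 kcal/mol at M06-2X/6-31G(d), 42.6 kcal/mol at PBE0-D3(BJ)/def2-SVP, 33.2 kcal/mol at ωB97X-D/6-311+G(d,p) and 34.3 kcal/mol at ωB97X-D/def2-TZVP.

Now the reaction energies, again level by level. You start from a -45.2 kcal/mol reaction energy in electronic energy between the separate, relaxed molecules of the two sides at B3LYP-D3(BJ)/def2-SVP in the gas phase. Next on your list stands a -48.9 kcal/mol reaction energy in electronic energy between the separate, relaxed molecules of the two sides at B3LYP/6-31G(d)//B3LYP-D3(BJ)/def2-SVP in the gas phase. Then comes a -50.8 kcal/mol reaction energy in electronic energy between the separate, relaxed molecules of the two sides at M06-2X/6-31G(d)//B3LYP-D3(BJ)/def2-SVP in the gas phase. After it you have a -41.0 kcal/mol reaction energy in electronic energy between the separate, relaxed molecules of the two sides at PBE0-D3(BJ)/def2-SVP//B3LYP-D3(BJ)/def2-SVP in the gas phase. The final pair of levels brings a -51.5 kcal/mol reaction energy in electronic energy between the separate, relaxed molecules of the two sides at ωB97X-D/6-311+G(d,p)//B3LYP-D3(BJ)/def2-SVP in the gas phase and a -51.2 kcal/mol reaction energy in electronic energy between the separate, relaxed molecules of the two sides at ωB97X-D/def2-TZVP//B3LYP-D3(BJ)/def2-SVP in the gas phase.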